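I start with the drawing: `C[S@@:8]([CH2:2][C:6](c1ncco1)=[CH2:3])=[O:5]>>C[S:8][O:5][CH2:3][C:6](c1ncco1)=[CH2:2]`. Sulfur S8 carries a methyl group, the oxygen O5 and the methylene carbon C2. C2 is joined to C6. C6 carries an oxazole ring and the terminal methylene carbon C3. The oxazole ring has five atoms and stays on C6 on both sides of the arrow. The methyl group stays on S8.

What has to change? C3-O5 forms. C2-S8 breaks. C6-C2 rises to a double bond. C3-C6 drops to a single bond. S8-O5 drops to a single bond. At the transition state the reacting atoms form a ring of five atoms: S8, O5, C3, C6 and C2.

As drawn, from left to right, this step is a [2,3]-sigmatropic rearrangement of an allylic sulfoxide or selenoxide (the Mislow-Evans type).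

Now the forecast from the structures alone. The forecaster argued that giving up sulfur-oxygen double-bond character for an ordinary carbon-oxygen bond would be unfavorable. It expected the sulfenate on the right to lie above the sulfoxide. The forecaster reasoned that the oxazole ring would shift both minima by about the same amount. The forecaster judged that an allylic sulfoxide should rearrange readily. It reasoned that the electron-poor ring should take up some negative charge as the carbon-sulfur bond lengthens. It expected this to lower the barrier a little.

I need a number now. What follows is electronic energy at ωB97M-V/def2-TZVP on geometries from B3LYP-D3(BJ)/def2-SVP in the gas phase wherever nothing else is named, with each barrier counted from the reactant at its lowest located minimum. How high is the saddle point? The climb comes to a barrier of 27.7 kcal/mol in electronic energy above the reactant at its lowest located minimum at ωB97M-V/def2-TZVP//B3LYP-D3(BJ)/def2-SVP in the gas phase. The blind forecast of 22.0 kcal/mol for the barrier in electronic energy above the reactant at its lowest located minimum at ωB97M-V/def2-TZVP//B3LYP-D3(BJ)/def2-SVP in the gas phase came out 5.7 kcal/mol too low.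

Next, the zero. A second starting point is the minimum at the reactant end of the path. The calculation has a barrier of 26.4 kcal/mol in electronic energy above the minimum at the reactant end of the path at ωB97M-V/def2-TZVP//B3LYP-D3(BJ)/def2-SVP in the gas phase.

I keep the geometries and change the method. The barrier in electronic energy above the reactant at its lowest located minimum in the gas phase, always with the saddle point and the minima on both sides as optimised at B3LYP-D3(BJ)/def2-SVP, comes to 16.3 kcal/mol at B3LYP-D3(BJ)/def2-SVP, 19.1 kcal/mol at PBE0-D3(BJ)/def2-SVP, 21.8 kcal/mol at ωB97X-D/def2-SVP, 28.7 kcal/mol at ωB97X-D/def2-TZVP and 27.7 kcal/mol at ωB97M-V/def2-TZVP. I take the shifts in turn, each against the method that made the geometries. Set against B3LYP-D3(BJ)/def2-SVP, PBE0-D3(BJ)/def2-SVP//B3LYP-D3(BJ)/def2-SVP raises the barrier, counted from the reactant at its lowest located minimum, by 2.8 kcal/mol, both in electronic energy in the gas phase. Then, set against B3LYP-D3(BJ)/def2-SVP, ωB97X-D/def2-SVP//B3LYP-D3(BJ)/def2-SVP raises the barrier, counted from the reactant at its lowest located minimum, by 5.5 kcal/mol, both in electronic energy in the gas phase. The third one goes with the wider basis: set against B3LYP-D3(BJ)/def2-SVP, ωB97X-D/def2-TZVP//B3LYP-D3(BJ)/def2-SVP raises the barrier, counted from the reactant at its lowest located minimum, by 12.4 kcal/mol, both in electronic energy in the gas phase.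

Solvent comes now, two solvents with two models each. Going from the gas phase to a conductor-like polarizable continuum model of acetonitrile at B3LYP-D3(BJ)/def2-SVP, in electronic energy, moves the barrier, counted from the reactant at its lowest located minimum, by 0.9 kcal/mol, which counts as about the same. With the other model, going from the gas phase to the SMD (solvation model based on density) continuum model of acetonitrile at B3LYP-D3(BJ)/def2-SVP, in electronic energy, moves the barrier, counted from the reactant at its lowest located minimum, by 0.1 kcal/mol, which counts as about the same. For the second solvent, going from the gas phase to a conductor-like polarizable continuum model of toluene at B3LYP-D3(BJ)/def2-SVP, in electronic energy, moves the barrier, counted from the reactant at its lowest located minimum, by 0.6 kcal/mol, which counts as about the same. With its other model, going from the gas phase to the SMD (solvation model based on density) continuum model of toluene at B3LYP-D3(BJ)/def2-SVP, in electronic energy, moves the barrier, counted from the reactant at its lowest located minimum, by 0.1 kcal/mol, which counts as about the same.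

Where does the step lead? The path ends with a reaction energy of 3.6 kcal/mol in electronic energy between the minima at the two ends of the path at ωB97M-V/def2-TZVP//B3LYP-D3(BJ)/def2-SVP in the gas phase. I note a reaction energy of -7.4 kcal/mol in electronic energy between the minima at the two ends of the path at B3LYP-D3(BJ)/def2-SVP in the gas phase. Next stands a reaction energy of 3.6 kcal/mol in electronic energy between the separate, relaxed molecules of the two sides at ωB97M-V/def2-TZVP//B3LYP-D3(BJ)/def2-SVP in the gas phase. The blind forecast of 6.0 kcal/mol for the reaction energy in electronic energy between the separate, relaxed molecules of the two sides at ωB97M-V/def2-TZVP//B3LYP-D3(BJ)/def2-SVP in the gas phase came out 2.4 kcal/mol too high.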